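`O=[C:2]=[CH:8]F.CC(C)(C)C[CH:3]=[O:6]>>CC(C)(C)C[C@H:3]1[C@H:8](F)[C:2](=O)[O:6]1`

`O=[C:2]=[CH:8]Br.CC(C)(C)C[CH:3]=[O:6]>>CC(C)(C)C[C@@H:3]1[C@@H:8](Br)[C:2](=O)[O:6]1`

Read from left to right, both reactions drawn here are of one class: each is a [2+2] cycloaddition of a ketene with a carbonyl compound to a beta-lactone.

Same in both: the aldehyde partner, whose carbonyl carbon C3 is double-bonded to O6 and carries one hydrogen and a methylene that leads on to a tert-butyl group. The ketene partner's core is a chain of three heavy atoms, with its central carbon C2 double-bonded to the terminal oxygen on one side and to C8 on the other. Two bonds form in each reaction: C8-C3 and C2-O6. As drawn, nothing breaks outright. C8-C2 drops to a single bond, and C3-O6 drops to a single bond. Note for later: the one change is on C8, which carries a fluorine in the fluoro member and a bromine in the bromo member, along with one hydrogen. So the halogen sits directly on a reacting atom, a carbon that gains a bond. Each product is a four-membered lactone ring. Going round it: C3, C8, C2, O6, then back to C3. C2 keeps its terminal oxygen as the lactone carbonyl, the halogen stays on C8, right next to that carbonyl carbon, and the methylene with its tert-butyl group stays on C3.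

One set of geometries, from the gas phase, serves both media; both members' barriers are counted from the separated molecules; every barrier below is an electronic energy at B3LYP-D3(BJ)/def2-SVP; at 1.0 kcal/mol or less a gap counts as too close to call. The fluoro member's barrier stands at 6.3 kcal/mol and the bromo member's at 12.4 kcal/mol in the gas phase; the gap is 6.1 kcal/mol, and the lower barrier is the fluoro member's. In a conductor-like polarizable continuum model of acetonitrile the calculation gives 5.7 kcal/mol for the fluoro member and 10.8 kcal/mol for the bromo member; the fluoro member's is the lower by 5.1 kcal/mol. Going from the gas phase to the conductor-like model of acetonitrile, the barrier of the fluoro member moves by -0.6 kcal/mol, that of the bromo member by -1.6 kcal/mol; the gap, the bromo member's barrier less the fluoro member's, goes from +6.1 kcal/mol to +5.1 kcal/mol: a move of 1.0 kcal/mol. Taking the counted pairs of the class together, 455 pairs of 355 reactions, by size, the median move is 0.9 kcal/mol for a barrier and 0.7 kcal/mol for a gap, and eight gaps of ten move by 1.5 kcal/mol or less; among the 332 pairs with a called gap in the gas phase the order is the same in the conductor-like model of acetonitrile for 306, the other way round for 5 and too close to call for 21; this pair is one of those counted. Should a further pair of this class come up, carry the gap over from the gas phase to the conductor-like model of acetonitrile unchanged and allow 1.5 kcal/mol, which covers eight cases of ten; a barrier by itself moves by 0.9 kcal/mol in the median, more than a gap (0.7 kcal/mol) but less than twice as far; none of these numbers says how accurate the continuum model is. For this pair the gap's move is 1.0 kcal/mol: within the 1.5 kcal/mol that covers eight cases of ten; the fluoro member has the lower barrier in the gas phase and in the conductor-like model of acetonitrile alike: the order holds.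

How often such an estimate holds was counted on some computed cases of the class; for further cases it may hold less often.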